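How high is the barrier for `C=[N:6][N:1](C)[N:3](O)[CH3:2]>>C=[N:6][CH3:2].C/[N:1]=[N:3]/O`, and what does its transition state look like?

The forecaster thought that a methyl group would migrate here, in a four-centre fragmentation. Let us trace that thought patiently, beginning with the drawing. N1 carries a methyl group and is bonded to both N3 and N6. N6 is the imine nitrogen, doubly bonded to a methylene end. N3 carries the hydroxyl group and also the methyl carbon C2. On the right side, C2 sits on N6, and N1 and N3 belong to a separate molecule. So C2-N6 forms, C2-N3 breaks, N1-N6 breaks, and N3-N1 rises to a double bond. The reacting atoms C2, N3, N1 and N6 make a ring of four atoms at the transition state.

The forecaster reasoned that a methyl shift across this ring would be awkward in its geometry and in its orbitals. It argued that a methyl group could bridge two nitrogens with only a single orbital and would have to pass through a roughly trigonal state between them. The forecaster expected carbon migrations of this kind to cost more than comparable hydrogen shifts. It judged that the hydroxyl group on N3 and the lone pair on N6 would help only modestly. It thought that the lone pairs would be poorly aligned with the migrating carbon. It also reasoned that the methyl group would need to come nearly free before it could bond to N6. Such a geometry should leave both carbon-nitrogen contacts long, and N1-N6 should already be well stretched. The forecaster concluded that the transition state would be central. It guessed one value for the barrier and one length each for C2-N6 and N1-N6.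

Now let us open the calculation and take one question at a time. What kind of saddle point does it locate? The structure has a single imaginary frequency of 466i cm-1. The path has a single stage.

Begin with the bond that forms, whose final length serves as a yardstick. The calculation has C2-N6 measuring 1.44 Å at the product end of the path. Next comes C2-N6 measuring 2.05 Å at the transition state. The forecast of 2.15 Å for C2-N6 came out 0.10 Å too long, which counts as a hit.

Turn now to the nitrogen-nitrogen bond that must break. Its starting value is N1-N6 measuring 1.45 Å at the reactant end of the path, and beside it stands N1-N6 measuring 1.43 Å at the transition state. The forecast of 1.95 Å for N1-N6 came out 0.52 Å too long.

The methyl carbon's old bond remains. It starts from C2-N3 measuring 1.46 Å at the reactant end of the path, and the next value is C2-N3 measuring 2.28 Å at the transition state. C2-N3 at the transition state, 2.28 Å, is longer than C2-N6, 2.05 Å.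

How far has each bond come? Lengths alone leave that open, and we need a second measure. The bond orders are of Wiberg's kind, in the IAO basis and the charges are IAO charges, at B3LYP-D3(BJ)/def2-SVP. C2-N6 has made 43% of its change in bond order at the transition state, and C2-N3 has made 63% of its change in bond order. N1-N6 has made 1% of its change in bond order. On average the three forming and breaking bonds stand at 36% of their change in bond order. In the same structure, the bond order of C2-N3 at the transition state, 0.37, is smaller than that of N1-N6, 0.95. The nitrogen pair that stays joined has an N3-N1 bond order of 1.08 at the transition state. The three forming and breaking bonds come with a synchronicity of 0.51 at the transition state.

Watch the motion at the top of the path as well. Of the stretching of the three forming and breaking bonds in the imaginary mode, C2-N6 makes up 76%. Of the stretching of the three forming and breaking bonds in the imaginary mode, N1-N6 makes up 1%. On the overall look of the saddle point, the blind forecast that the transition state would be central does not hold: the saddle point is early.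

Only the energy is left to answer your first question. What follows is electronic energy at ωB97M-V/def2-TZVP on geometries from B3LYP-D3(BJ)/def2-SVP in the gas phase wherever nothing else is named, with each barrier counted from the minimum at the reactant end of the path. In the calculation the step has a -23.8 kcal/mol reaction energy in electronic energy between the minima at the two ends of the path at ωB97M-V/def2-TZVP//B3LYP-D3(BJ)/def2-SVP in the gas phase. For the climb to the transition state, the calculation gives a barrier of 73.0 kcal/mol in electronic energy above the minimum at the reactant end of the path at ωB97M-V/def2-TZVP//B3LYP-D3(BJ)/def2-SVP in the gas phase. The blind forecast of 45.0 kcal/mol for the barrier in electronic energy above the minimum at the reactant end of the path at ωB97M-V/def2-TZVP//B3LYP-D3(BJ)/def2-SVP in the gas phase came out 28.0 kcal/mol too low.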